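For the reaction `[H]/[N:2]=[CH:5]/[CH2:7][CH3:8].C[C-:6]=[NH2+:1]>>[H]/[N:1]=[C:6](\C)[CH2:7][CH:5]([NH2:2])[CH3:8]`, how high is the barrier and what is the reaction energy? The convention of the answer: energies are given in electronic energy at B3LYP-D3/TZVP in the gas phase, unless something else is named, and a barrier is counted from the separate reactants, each as the data set optimised it on its own. The energies are the RGD1 data set's own, at B3LYP-D3/TZVP; the set assigned the saddle point to this reaction with a trained classifier and reports no path followed from it at a DFT level; bond orders and charges are ours, at B3LYP-D3(BJ)/def2-SVP on the data set's geometries.

The structures come first. One reactant is the imine `[H]/[N:2]=[CH:5]/[CH2:7][CH3:8]`, in which N2 is double-bonded to C5, C5 carries the methylene carbon C7, and C7 carries the methyl carbon C8. The other reactant is `C[C-:6]=[NH2+:1]`, drawn with a negative formal charge on C6 and a positive one on N1, which holds H1. The product `[H]/[N:1]=[C:6](\C)[CH2:7][CH:5]([CH3:8])[NH2:2]` is one molecule. Setting the two sides next to each other gives the bookkeeping. C7-C6 forms and joins the two reactants. C7-C8 breaks and C5-C8 forms, so the methyl group stands on the neighbouring carbon in the product. N1-H1 breaks and N2-H1 forms, so the hydrogen stands on the other nitrogen. C5-N2 drops to a single bond. The reacting atoms form a ring of seven atoms at the transition state.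

Next, what does such a saddle point cost? The forecaster reasoned that a methyl group is a poor migrating group and that it would have to bridge two carbons while C6 attacks C7 from the back. The forecaster thought that the hydrogen transfer should lower the cost somewhat, because the charge building on N2 and C5 would pull the methyl group across. It reasoned that the negative charge on C6 would be discharged as the new carbon-carbon bond closes. The step was still expected to be expensive. The calculation gives a barrier of 54.7 kcal/mol in electronic energy at B3LYP-D3/TZVP in the gas phase (above the separate reactants, each as the data set optimised it on its own). On the height: the blind forecast of 48.0 kcal/mol for the barrier in electronic energy at B3LYP-D3/TZVP in the gas phase (above the separate reactants, each as the data set optimised it on its own) came out 6.7 kcal/mol too low.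

Then, where does the methyl group stand at the saddle point? The forecaster pictured C8 as roughly evenly bridged between C5 and C7. It reasoned that C8 should sit slightly closer to C5, because the iminium-like carbon would pull on it. The calculation gives a C5-C8 distance of 2.29 Å at the transition state and a C7-C8 distance of 2.25 Å. For the forming contact, the forecast of 2.05 Å for C5-C8 came out 0.24 Å too short. For the breaking one, the forecast of 2.15 Å for C7-C8 came out 0.10 Å too short, which counts as a hit.

How far has each bond come? On the meaning of the terms: charges are IAO charges and bond orders are Wiberg bond orders in the IAO basis, at B3LYP-D3(BJ)/def2-SVP on the data set's geometries. For the methyl shift, C7-C8 stands at 68% of its change in bond order at the transition state, and C5-C8 stands at 23% of its change in bond order. For the new bond to C6, C7-C6 stands at 51% of its change in bond order, with a C7-C6 distance of 2.00 Å. The hydrogen is the remaining question: N1-H1 stands at 16% of its change in bond order, and N2-H1 stands at 15% of its change in bond order. The imine bond shows a bond order of 1.65 for C5-N2. Over the whole set, on average the several forming and breaking bonds stand at 35% of their change in bond order, and the saddle point is early.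

Last, the two sides in energy. The calculation gives a reaction energy of -53.8 kcal/mol in electronic energy at B3LYP-D3/TZVP in the gas phase (between the molecules of the two sides, each as the data set optimised it on its own). For the back reaction it gives a 108.6 kcal/mol reverse barrier in electronic energy at B3LYP-D3/TZVP in the gas phase (above the product as the data set optimised it on its own).

Answer: a barrier of 54.7 kcal/mol in electronic energy at B3LYP-D3/TZVP in the gas phase (above the separate reactants, each as the data set optimised it on its own); a reaction energy of -53.8 kcal/mol in electronic energy at B3LYP-D3/TZVP in the gas phase (between the molecules of the two sides, each as the data set optimised it on its own). A second calculation, at the more reliable ωB97M-V/def2-TZVP//B3LYP-D3(BJ)/def2-SVP and with each molecule at its lowest located minimum, gives this step a forward barrier of 63.5 kcal/mol.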